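Start with the reacting atoms as drawn in `C=[C:3]([NH:5][NH:6]O)[CH3:4]>>[CH4:4].C=[C-:3]/[NH+:5]=[N:6]\O`: C3 carries a methylene end through its double bond, the methyl carbon C4 and N5, while N5 carries one hydrogen and a single bond to N6, and N6 carries a hydroxyl group and H6. A class here gathers steps in which the same bonds change; in this step a carbon-hydrogen bond forms, a carbon-carbon bond breaks, a hydrogen-nitrogen bond breaks and a nitrogen-nitrogen single bond becomes a double bond; its fellow members are steps that start from one molecule, from a public data set, recomputed here. In the steps of one class the same bonds change and the same ones share an atom; the members have at most 10 non-hydrogen atoms.

The reactant is one open chain with a branch at C3, and the products are two molecules. H6 starts on N6 and ends on C4: N6-H6 breaks and C4-H6 forms. C4-C3 breaks in the same step, which takes the methyl carbon off the chain; with H6 on it, C4 bears four hydrogens and leaves as methane. The two atoms that give up a bond, N6 and C3, are not bonded to each other: N5 stands between them. N6-N5 rises to a double bond. The other product is an open chain of five heavy atoms, running from the methylene end through C3, N5 and N6 to the oxygen. C3 now bears the methylene end, N5 and a formal negative charge; N5 bears a formal positive charge; N6 bears N5 and the hydroxyl group alone.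

In this class one molecule passes through the saddle point; its barriers here are measured from the minimum at the reactant end of the path, at B3LYP-D3(BJ)/def2-SVP, gas phase, on that level's own geometries and harmonic frequencies. Zero-point energy is what a molecule's vibrations keep at absolute zero; a barrier takes in its change from starting point to saddle point. -6.2 kcal/mol: that is the correction of this step, whose barrier is 90.1 kcal/mol in electronic energy and 83.9 kcal/mol with zero-point energy. In the 51 steps counted for this class the median correction is -5.3 kcal/mol, four in five from -6.0 kcal/mol to -4.7 kcal/mol; this step's correction lies under that range. The rule to carry over: electronic barrier less 5.3 kcal/mol gives the barrier with zero-point energy, within 0.7 kcal/mol for at least four in five counted steps. Here: 84.8 kcal/mol with the median correction, 83.9 kcal/mol by the calculation: 0.9 kcal/mol apart, outside the margin.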